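The bonds at stake in `Clc1ccccc1C1([S@@H+:7][SiH2-:5])CC1>>Clc1ccccc1C1([S:7][SiH3:5])CC1` are S7-H7, which breaks, and Si5-H7, which forms. As drawn, from left to right, this step is a shift of a hydrogen from sulfur to silicon in the Lewis adduct of a silylene with a single thiol molecule, the second half of the insertion into the S-H bond, computed in the gas phase. In the drawn reactant, S7 carries a formal positive charge and has three partners: H7, Si5 and a carbon of a three-membered ring. Si5 carries a formal negative charge and two further hydrogens. In the drawn product both formal charges are gone, S7 links Si5 to the ring carbon, and Si5 bears the former H7 beside those two hydrogens. The three-membered ring and the chlorophenyl group are drawn alike on both sides.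

The saddle point and the minima on both sides were optimised at B3LYP-D3(BJ)/def2-SVP in gas phase. Every other level in this discussion is a single point on those structures. How high is the barrier at the level of the geometry? What barrier and what reaction energy does each single point give, and how far does each barrier lie from that reference?

What follows is electronic energy at B3LYP-D3(BJ)/def2-SVP in the gas phase, with each barrier counted from the reactant at its lowest located minimum, wherever nothing else is named. The calculation assigns the step a 17.4 kcal/mol barrier in electronic energy above the reactant at its lowest located minimum at B3LYP-D3(BJ)/def2-SVP in the gas phase. The same pair of minima comes with a reaction energy that comes to -42.3 kcal/mol in electronic energy between the reactant and the product, each at its lowest located minimum at B3LYP-D3(BJ)/def2-SVP in the gas phase.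

The first single point replaces the basis set alone. On these structures it yields a 19.0 kcal/mol barrier in electronic energy above the reactant at its lowest located minimum at B3LYP-D3(BJ)/def2-TZVP//B3LYP-D3(BJ)/def2-SVP in the gas phase. Beside that barrier stands a reaction energy that comes to -43.0 kcal/mol in electronic energy between the reactant and the product, each at its lowest located minimum at B3LYP-D3(BJ)/def2-TZVP//B3LYP-D3(BJ)/def2-SVP in the gas phase. With B3LYP-D3(BJ)/def2-SVP as the reference, B3LYP-D3(BJ)/def2-TZVP//B3LYP-D3(BJ)/def2-SVP gives a barrier, counted from the reactant at its lowest located minimum, that is 1.6 kcal/mol higher, in electronic energy in the gas phase.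

What do the next two single points give? Both use the basis set of the first single point, each with a functional of its own. One of them yields a 19.1 kcal/mol barrier in electronic energy above the reactant at its lowest located minimum at PBE0-D3(BJ)/def2-TZVP//B3LYP-D3(BJ)/def2-SVP in the gas phase. Its counterpart for the two minima is a reaction energy that comes to -43.4 kcal/mol in electronic energy between the reactant and the product, each at its lowest located minimum at PBE0-D3(BJ)/def2-TZVP//B3LYP-D3(BJ)/def2-SVP in the gas phase. With B3LYP-D3(BJ)/def2-SVP as the reference, PBE0-D3(BJ)/def2-TZVP//B3LYP-D3(BJ)/def2-SVP gives a barrier, counted from the reactant at its lowest located minimum, that is 1.7 kcal/mol higher, in electronic energy in the gas phase.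

The other one assigns the step a 22.1 kcal/mol barrier in electronic energy above the reactant at its lowest located minimum at ωB97M-V/def2-TZVP//B3LYP-D3(BJ)/def2-SVP in the gas phase. For the two minima it yields a reaction energy that comes to -44.0 kcal/mol in electronic energy between the reactant and the product, each at its lowest located minimum at ωB97M-V/def2-TZVP//B3LYP-D3(BJ)/def2-SVP in the gas phase. With B3LYP-D3(BJ)/def2-SVP as the reference, ωB97M-V/def2-TZVP//B3LYP-D3(BJ)/def2-SVP gives a barrier, counted from the reactant at its lowest located minimum, that is 4.7 kcal/mol higher, in electronic energy in the gas phase.

The remaining single point differs from these three in functional and in basis set at once. On the same structures it assigns the step a 21.7 kcal/mol barrier in electronic energy above the reactant at its lowest located minimum at M06-2X/6-31G(d)//B3LYP-D3(BJ)/def2-SVP in the gas phase. For the two minima it yields a reaction energy that comes to -45.7 kcal/mol in electronic energy between the reactant and the product, each at its lowest located minimum at M06-2X/6-31G(d)//B3LYP-D3(BJ)/def2-SVP in the gas phase. With B3LYP-D3(BJ)/def2-SVP as the reference, M06-2X/6-31G(d)//B3LYP-D3(BJ)/def2-SVP gives a barrier, counted from the reactant at its lowest located minimum, that is 4.3 kcal/mol higher, in electronic energy in the gas phase.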